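How high is the barrier of this step, and which of the numbers one can quote for it deserves the name?

Start with the structures: `Cl[c:6]1o[cH:5][cH:8][cH:2]1.FC[CH:4]=[O:1]>>FC[C@@H:4]1[C@@:6]2(Cl)O[C@H:5]([CH:8]=[CH:2]2)[O:1]1`. In the furan ring, C6 carries the chlorine and sits next to the ring oxygen. C5 stands on the other side of that oxygen and carries only a hydrogen. In the aldehyde, the carbonyl carbon C4 carries the fluoromethyl group and is double-bonded to O1. Reading across the arrow, C6-C4 and C5-O1 form. C4-O1, C6-C2 and C8-C5 each drop to a single bond, and C2-C8 rises to a double bond.

The step drawn here, read from left to right, is a hetero-Diels-Alder reaction of a diene with a heterodienophile.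

The forecaster reasoned that breaking the delocalisation of the furan ring would cost energy. It reasoned that the carbonyl pi bond was strong and, mistakenly, that the new carbon-oxygen bond would return less than a carbon-carbon bond, when in fact the two kinds of sigma bond are about equally strong. The forecaster expected the oxygen lone pairs at C6 to interact with the carbon-chlorine bond and help the product side. The forecaster concluded that those costs would fix the barrier and that the two new sigma bonds would leave the reaction downhill in electronic energy.

Now for the calculation. The setting, unless another is named: electronic energy, ωB97M-V/def2-TZVP//B3LYP-D3(BJ)/def2-SVP, the gas phase, with a barrier measured from the separated molecules. The endo transition state, with its reacting atoms in a ring of six, stands at a 21.6 kcal/mol barrier in electronic energy above the separated molecules at ωB97M-V/def2-TZVP//B3LYP-D3(BJ)/def2-SVP in the gas phase. The blind forecast of 28.0 kcal/mol for the barrier in electronic energy above the separated molecules at ωB97M-V/def2-TZVP//B3LYP-D3(BJ)/def2-SVP in the gas phase was 6.4 kcal/mol too high.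

That is one barrier among several for the same saddle point. Taking in the vibrational zero point yields a 23.7 kcal/mol barrier in electronic energy with zero-point energy above the separated molecules at ωB97M-V/def2-TZVP//B3LYP-D3(BJ)/def2-SVP in the gas phase. The enthalpy of activation is the difference in heat content between the saddle point and the starting molecules, with the thermal energy of motion counted in. Its value here is a 22.6 kcal/mol barrier in enthalpy above the separated molecules at ωB97M-V/def2-TZVP//B3LYP-D3(BJ)/def2-SVP in the gas phase. Passing to free energy yields a 37.3 kcal/mol barrier in free energy (harmonic, 1 atm) above the separated molecules at ωB97M-V/def2-TZVP//B3LYP-D3(BJ)/def2-SVP in the gas phase. A different treatment of the low modes yields a 37.4 kcal/mol barrier in free energy (low modes after Grimme, 1 atm) above the separated molecules at ωB97M-V/def2-TZVP//B3LYP-D3(BJ)/def2-SVP in the gas phase. A change of standard state yields a 35.4 kcal/mol barrier in free energy (harmonic, 1 M) above the separated molecules at ωB97M-V/def2-TZVP//B3LYP-D3(BJ)/def2-SVP in the gas phase. With both changes made, the calculation arrives at a 35.5 kcal/mol barrier in free energy (low modes after Grimme, 1 M) above the separated molecules at ωB97M-V/def2-TZVP//B3LYP-D3(BJ)/def2-SVP in the gas phase.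

The method can be varied too. Keeping the structures of the saddle point and of the minima on both sides as B3LYP-D3(BJ)/def2-SVP gave them, the barrier in electronic energy above the separated molecules in the gas phase is 19.4 kcal/mol at B3LYP-D3(BJ)/def2-SVP, 18.2 kcal/mol at M06-2X/6-31G(d), 16.0 kcal/mol at PBE0-D3(BJ)/def2-SVP and 21.6 kcal/mol at ωB97M-V/def2-TZVP. With B3LYP-D3(BJ)/def2-SVP as the reference, M06-2X/6-31G(d)//B3LYP-D3(BJ)/def2-SVP gives a barrier, counted from the separated molecules, that is 1.2 kcal/mol lower, in electronic energy in the gas phase. Likewise, with B3LYP-D3(BJ)/def2-SVP as the reference, PBE0-D3(BJ)/def2-SVP//B3LYP-D3(BJ)/def2-SVP gives a barrier, counted from the separated molecules, that is 3.4 kcal/mol lower, in electronic energy in the gas phase.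

Last comes where the step leads. The step ends on a reaction energy that comes to -2.2 kcal/mol in electronic energy between the separate, relaxed molecules of the two sides at ωB97M-V/def2-TZVP//B3LYP-D3(BJ)/def2-SVP in the gas phase. The blind forecast of -4.0 kcal/mol for the reaction energy in electronic energy between the separate, relaxed molecules of the two sides at ωB97M-V/def2-TZVP//B3LYP-D3(BJ)/def2-SVP in the gas phase was 1.8 kcal/mol too low, which counts as a hit. The path itself has a reaction energy that comes to 2.3 kcal/mol in electronic energy between the minima at the two ends of the path at ωB97M-V/def2-TZVP//B3LYP-D3(BJ)/def2-SVP in the gas phase. Its geometry method has a reaction energy that comes to 8.3 kcal/mol in electronic energy between the minima at the two ends of the path at B3LYP-D3(BJ)/def2-SVP in the gas phase.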